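The forecaster thought that nothing on these two molecules would help them react. The reaction as drawn is `COC(OC)[CH2:4][OH:8].CC(C)[CH:6]=[O:2]>>COC(OC)[CH:4]=[O:8].CC(C)[CH2:6][OH:2]`. The step drawn here, read from left to right, is an uncatalysed transfer of two hydrogens from an alcohol to a carbonyl group. Partner A is `COC([CH2:4][OH:8])OC`, which bears C4, H4, H8 and O8, and partner B is `CC(C)[CH:6]=[O:2]`, which bears O2 and C6.

Reading the drawing, C4 carries H4 and the hydroxyl group made of O8 and H8, and C4 is joined to the carbon that bears the two methoxy groups. C6 is the carbonyl carbon of partner B, double-bonded to O2 and joined to an isopropyl group. H4 moves from C4 to C6, and H8 moves from O8 to O2. H4-C4 and O8-H8 break, and H4-C6 and H8-O2 form. C4-O8 rises to a double bond and C6-O2 drops to a single bond.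

The forecaster reasoned that the carbonyl group would get help from the incoming hydroxyl proton alone. It reasoned that the carbonyl oxygen alone would have to take that proton off the alcohol. The forecaster pictured both transfers running in one cyclic arrangement. It thought the pair would stay largely neutral and poorly polarised, and that this shift of H4 from carbon to carbon would be difficult. The forecaster expected the gas-phase free energy to add a further penalty for bringing two molecules into one ordered arrangement. The forecaster judged that these two costs would make up the barrier.

The two methoxy groups should draw electron density away and make C4 a somewhat poorer hydride source. The isopropyl group should slightly deactivate the carbonyl at C6, but the forecaster judged that effect small. With the same bond types on both sides, the exchange should be close to thermoneutral or mildly uphill. That balance should put the transition state near the midpoint. H4 should stand roughly equally far from C4 and C6, with both distances stretched beyond a normal carbon-hydrogen bond. The forecaster expected H4-C6 to be a touch longer than H4-C4. The forecaster concluded that the transition state would be central.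

The calculation can now say where H4 stands. The bond that H4 must leave starts out in partner A with H4-C4 measuring 1.11 Å at the reactant end of the path, and the saddle point has H4-C4 measuring 1.31 Å at the transition state. The forecast of 1.36 Å for H4-C4 was 0.05 Å too long, which counts as a hit. On the other side of H4, the product end of the path has H4-C6 measuring 1.11 Å at the product end of the path, and the saddle point has H4-C6 measuring 1.35 Å at the transition state. The forecast of 1.39 Å for H4-C6 was 0.04 Å too long, which counts as a hit.

The next atom to look at is H8. Its bond to O8 begins with O8-H8 measuring 0.97 Å at the reactant end of the path, and its bond to O2 ends with H8-O2 measuring 0.97 Å at the product end of the path. In the optimised saddle point the two distances come out as O8-H8 measuring 1.22 Å at the transition state and H8-O2 measuring 1.17 Å.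

A second measure comes from the electrons. By bond order is meant the Wiberg bond order in the IAO basis, by charge the IAO charge, at B3LYP-D3(BJ)/def2-SVP. For the two bonds that meet at H4, H4-C4 has made 49% of its change in bond order at the transition state, and H4-C6 has made 47% of its change in bond order. At the transition state, H4-C4 and H4-C6 are about equally far along. For the two bonds that meet at H8, O8-H8 has made 54% of its change in bond order at the transition state, and H8-O2 has made 54% of its change in bond order. H8-O2 and O8-H8 are about equally far along at the transition state. The two carbon-oxygen bonds stand at a C4-O8 bond order of 1.31 at the transition state and a C6-O2 bond order of 1.30. The step as a whole shows a synchronicity of 0.96 at the transition state, and the four forming and breaking bonds have made 51% of their change in bond order on average at the transition state. The blind forecast that the transition state would be central holds: the transition state is central. The path has a single stage.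

Now for the cost of reaching that geometry. Barriers are counted from the separated molecules; unless something else is named they are given in free energy (low modes after Grimme, 1 atm), in the gas phase, at ωB97M-V/def2-TZVP//B3LYP-D3(BJ)/def2-SVP. A useful account of that cost splits the electronic energy between the two partners. The 51.6 kcal/mol of electronic energy to distort partner A, the 15.9 kcal/mol of electronic energy to distort partner B and the electronic interaction energy of -46.9 kcal/mol between them add up to the barrier of 20.6 kcal/mol in electronic energy above the separated molecules at B3LYP-D3(BJ)/def2-SVP in the gas phase. The electronic distortion energy of partner A at B3LYP-D3(BJ)/def2-SVP in the gas phase, 51.6 kcal/mol, is larger than that of partner B, 15.9 kcal/mol. The frontier orbitals of the separated partners are a separate matter. The gap from the HOMO of partner B to the LUMO of partner A at B3LYP-D3(BJ)/def2-SVP, 8.0 eV, is larger than the gap from the HOMO of partner A to the LUMO of partner B at B3LYP-D3(BJ)/def2-SVP, 6.1 eV. A surrounding continuum is one more electronic question. Going from the gas phase to the SMD (solvation model based on density) continuum model of toluene at B3LYP-D3(BJ)/def2-SVP, in electronic energy, raises the barrier, counted from the separated molecules, by 1.3 kcal/mol. Going from the gas phase to the SMD (solvation model based on density) continuum model of acetonitrile at B3LYP-D3(BJ)/def2-SVP, in electronic energy, raises the barrier, counted from the separated molecules, by 2.1 kcal/mol.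

What remains is the height of the barrier in free energy. On the geometries optimised at B3LYP-D3(BJ)/def2-SVP, the saddle point's and those of the minima on both sides, the barrier in free energy (low modes after Grimme, 1 atm) above the separated molecules in the gas phase comes to 31.3 kcal/mol at B3LYP-D3(BJ)/def2-SVP, 39.4 kcal/mol at B3LYP/6-31G(d), 32.7 kcal/mol at PBE0-D3(BJ)/def2-TZVP, 38.7 kcal/mol at ωB97X-D/def2-TZVP and 39.8 kcal/mol at ωB97M-V/def2-TZVP. The blind forecast of 42.0 kcal/mol for the barrier in free energy (low modes after Grimme, 1 atm) above the separated molecules at ωB97M-V/def2-TZVP//B3LYP-D3(BJ)/def2-SVP in the gas phase was 2.2 kcal/mol too high.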